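In the reaction `NC(=O)[CH2:3][C:2]#[N:8]>>NC(=O)[CH2:3][N+:8]#[C-:2]`, the methylene carbon C3 stands between a cyano group and the carbonyl carbon of a primary amide group. In this step a carbon-nitrogen bond forms and a carbon-carbon bond breaks; the steps of its class, steps that start from one molecule, taken from two public data sets and computed anew, all share this pattern of bonds between the same elements. Membership goes by the changing bonds and by which of them share an atom, not by what else the molecule bears; the largest member has 10 non-hydrogen atoms.

The reactant, cyanoacetamide, is an acyclic molecule of six non-hydrogen atoms. C3 bears two hydrogens, the carbonyl carbon and C2. The amide nitrogen on that carbonyl carbon carries two hydrogens of its own, and the carbonyl oxygen is terminal. C2 is the cyano carbon: it is bound to C3 on one side and joined by a triple bond to N8 on the other. N8 is the terminal atom of the chain, and neither C2 nor N8 bears a hydrogen. All atoms of the reactant are drawn without formal charge. Both changing bonds meet at C3: C3-C2 breaks and C3-N8 forms. The product, isocyanoacetamide, is an isomer of the reactant with C3-N8 as its new bond. N8 now bears C3 and the triple bond to C2, with a formal positive charge, and C2 is the terminal atom, bound to N8 alone, with a formal negative charge.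

Counted from the minimum at the reactant end of the path: electronic energies, gas phase, geometries from B3LYP-D3(BJ)/def2-SVP throughout. This step's barrier is 60.0 kcal/mol at M06-2X/def2-TZVP and 59.0 kcal/mol at ωB97M-V/def2-TZVP: it moves by -1.0 kcal/mol. Eight of ten of the 297 steps of its class computed alike show a move between -1.4 kcal/mol and +2.3 kcal/mol, with a median of -0.6 kcal/mol: this step lies inside that span. The class moves by -0.6 kcal/mol in the median, by less than its allowance; on a single step the median may help or not; for a next step of this class computed alike, add the class's median to its barrier at M06-2X/def2-TZVP and allow 2.9 kcal/mol either way for the barrier at ωB97M-V/def2-TZVP: the sum lay that near in eight of ten or more of the steps counted. Left as it stands, this step's 60.0 kcal/mol at M06-2X/def2-TZVP lies 1.0 kcal/mol from its barrier at ωB97M-V/def2-TZVP; with the median added the sum reads 59.4 kcal/mol and misses by 0.4 kcal/mol: within the allowance. The 297 steps counted include this step.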